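`CC[C@@:6]1(c2cc(F)cc(F)c2)[CH2:5][C:1](=O)[O:2]1>>CC[C:6](c1cc(F)cc(F)c1)=[CH2:5].O=[C:1]=[O:2]`

`CC[C@@:6]1(c2ccco2)[CH2:5][C:1](=O)[O:2]1>>CC[C:6](c1ccco1)=[CH2:5].O=[C:1]=[O:2]`

Read from left to right, both reactions drawn here are of one class: each is a loss of carbon dioxide from a beta-lactone ([2+2] cycloreversion to an alkene).

The single change is the ring group on C6. The 3,5-difluorophenyl member has a phenyl ring there, with two fluorine atoms, both meta to the bond to C6. The 2-furyl member has a furan ring there, bonded through the ring carbon beside the furan oxygen. The rest of the drawing is identical.

Each reactant is a beta-lactone, a ring of four atoms with one oxygen among them. Going round the ring: C1 is the carbonyl carbon, O2 the ring oxygen, C6 a carbon with no hydrogen on it, and C5 the methylene carbon between C6 and C1. Outside the ring, C6 also bears an ethyl group.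

In both reactions two ring bonds break, C5-C1 and C6-O2, and no bond forms between atoms that started apart. The two remaining ring bonds each rise to a double bond: C5-C6 and O2-C1.

The varied group therefore sits directly on a reacting atom: C6 is an atom whose bond to O2 breaks, and it ends up in the double bond to C5.

The products are carbon dioxide, made of C1, O2 and the carbonyl oxygen, and an alkene with a methylene end at C5. Its other alkene carbon, C6, carries the ethyl group and the varied ring.

The barriers are given at B3LYP-D3(BJ)/def2-SVP, in the gas phase, all of them; the two barriers have the same kind of zero: the reactant at its lowest located minimum; two barriers that lie 1.0 kcal/mol or less apart count as too close to call; the geometries come from B3LYP-D3(BJ)/def2-SVP for both kinds of energy, the harmonic frequencies from the same level; a free energy here means 298.15 K and an ideal gas at 1 atm for every molecule.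

The 3,5-difluorophenyl member's barrier stands at 34.0 kcal/mol and the 2-furyl member's at 25.3 kcal/mol in electronic energy; between the two lies a gap of 8.7 kcal/mol, the 2-furyl member being the lower.

In free energy the calculation gives 30.6 kcal/mol for the 3,5-difluorophenyl member and 22.9 kcal/mol for the 2-furyl member; between the two lies a gap of 7.7 kcal/mol, the 2-furyl member being the lower.

With the change of the kind of energy the 3,5-difluorophenyl member's barrier moves by -3.4 kcal/mol and the 2-furyl member's by -2.4 kcal/mol; the gap, the 2-furyl member's barrier less the 3,5-difluorophenyl member's, goes from -8.7 kcal/mol to -7.7 kcal/mol: a move of 1.0 kcal/mol.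

Over 196 counted pairs, made of 106 reactions of this class, barriers move by 3.1 kcal/mol in the median, gaps by 0.3 kcal/mol, each taken without its sign; in eight of ten pairs the gap moves by 0.7 kcal/mol at most; where the gap is called in electronic energy, in 151 pairs, the order holds in free energy in 142, turns in none and is too close to call in 9; this pair is among those counted.

For a further pair of this class, the gap in electronic energy stands for the gap in free energy, give or take 0.7 kcal/mol in eight cases of ten; against a gap's 0.3 kcal/mol, a barrier's own median move is 3.1 kcal/mol: twice as much or more; these numbers are on the change of the kind of energy alone, not on how true the harmonic treatment is.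

With 1.0 kcal/mol, the move of this pair's gap lies beyond the allowance of 0.7 kcal/mol; the 2-furyl member has the lower barrier in electronic energy and in free energy alike: the order holds.

How often such an estimate holds was counted on some computed cases of the class; for further cases it may hold less often.

B3LYP-D3(BJ)/def2-SVP puts the electronic barriers too low: on the same geometries ωB97M-V/def2-TZVP gives 40.2 kcal/mol for the 3,5-difluorophenyl member and 33.3 kcal/mol for the 2-furyl member.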